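One bond has to be made and two have to be broken in `C#[C:5][N:3](C)[C:9](=O)[O:6]C>>C#[C:5][O:6]C.C[N:3]=[C:9]=O`: O6-C5 forms, while N3-C5 and C9-O6 break. Its class: steps of two public data sets, computed anew, in which bonds between the same elements form, break and change their order in the same pattern. The reactant is a carbamate. Its nitrogen, N3, bears three groups: a methyl group, the ethynyl group through C5, and the carbonyl carbon C9. C5 is the inner carbon of the carbon-carbon triple bond, whose outer carbon bears one hydrogen. C9 bears the carbonyl oxygen besides N3 and O6, and O6 carries a methyl group of its own. As drawn, the four reacting atoms form an open chain, running C5, N3, C9, O6, with C5 and O6 at its two ends; no bond joins those ends in the reactant, and no atom carries a formal charge. The ethynyl group has to pass from N3 to O6, and O6 takes its methyl group with it when C9-O6 breaks. At the saddle point the reacting atoms form a ring of four atoms, with C5, N3, C9 and O6 as its members. N3-C9 rises to a double bond. One molecule gives two: methoxyethyne `C#[C:5][O:6]C`, in which O6 now bears C5 and its methyl group, and methyl isocyanate `C[N:3]=[C:9]=O`, in which N3 bears its methyl group and a double bond to C9, while C9 keeps its double bond to oxygen. On geometries from B3LYP-D3(BJ)/def2-SVP throughout: electronic energies in the gas phase, with barriers from the minimum at the reactant end of the path. 71.7 kcal/mol at B3LYP/def2-SVP, 70.8 kcal/mol at B3LYP-D3(BJ)/def2-SVP: this step's barrier moves by -0.9 kcal/mol between the two. Its class, 143 steps computed alike, has a median of -0.3 kcal/mol for that change, with eight of ten from -1.0 kcal/mol to +0.3 kcal/mol: this step lies inside that span. The class's median move, -0.3 kcal/mol, is small: what counts on a next step of this class computed alike is the allowance: the barrier at B3LYP/def2-SVP with the median added came within 0.7 kcal/mol of the barrier at B3LYP-D3(BJ)/def2-SVP in eight of ten or more of these steps. On this step itself 71.7 kcal/mol with the median added gives 71.4 kcal/mol, 0.6 kcal/mol from the 70.8 kcal/mol at B3LYP-D3(BJ)/def2-SVP: within that allowance; taken as it is, the barrier at B3LYP/def2-SVP misses that at B3LYP-D3(BJ)/def2-SVP by 0.9 kcal/mol; this step is itself among the 143 steps counted.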